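Student: How high is the barrier for turning the six-membered ring `N[CH:7]1C[N:3]=[N:4]C[C:5]1=O` into the product with two three-membered rings, `NC1CN1N1CC1=O`, and what does the saddle point look like?

Tutor: Let me begin with what a forecaster thought who had only the drawings. The forecaster reasoned that the amino group on C7 could take up some positive charge as the carbon-carbon bond stretched. It reasoned that the carbonyl group at C5 could take up some negative charge, and that this polarised cleavage would ease the cost only somewhat. Against that, the forecaster argued that a product with two three-membered rings and a weakened nitrogen-nitrogen bond should lie high in energy. The barrier was therefore expected to be very costly. From the same argument the forecaster inferred that the transition state should look like the product. The forecaster judged that the carbonyl carbon would be the better electrophile, so the contact of C5 with N4 was expected to be tighter than that of C7 with N3.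

Now read the drawings yourself. In the labelled reaction `N[CH:7]1C[N:3]=[N:4]C[C:5]1=O>>N[CH:7]1C[N:3]1[N:4]1C[C:5]1=O` three bonds are redrawn. C7-N3 forms. C5-N4 forms. C7-C5 breaks. The double bond N4-N3 drops to a single bond. The four reacting atoms form a ring of four atoms at the transition state, and the product is one molecule in which the two small rings are joined through the nitrogen-nitrogen bond.

The geometry comes next. The calculation gives C7-N3 at 2.04 Å and C5-N4 at 1.70 Å and C7-C5 at 2.38 Å at the transition state. To say what these distances mean for the bonding a convention is needed: the charges are IAO charges and the bond orders are of Wiberg's kind, in the IAO basis, at B3LYP-D3(BJ)/def2-SVP on the data set's geometries. On the breaking bond, the calculation gives a bond order of 0.19 for C7-C5 at the transition state, and C7-C5 has made 80% of its change in bond order. On the two forming bonds: C7-N3 has made 34% of its change in bond order, and C5-N4 has made 46% of its change in bond order. Set against the breaking bond, C7-C5 is further along than C7-N3 at the transition state, and at the transition state, C5-N4 is less advanced than C7-C5. The nitrogen-nitrogen link shows a bond order of 1.13 for N4-N3 at the transition state. For the whole picture, the three forming and breaking bonds have made 53% of their change in bond order on average. The charges the calculation gives on the two carbons are C7 with a charge of 0.01 e and C5 with a charge of 0.38 e.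

Only now do we need energies, and a word on how they are counted: unless something else is named, an energy here is an electronic energy at B3LYP-D3/TZVP in the gas phase, and a barrier is counted from the reactant as the data set optimised it on its own. The energies are the RGD1 data set's own, at B3LYP-D3/TZVP; the set assigned the saddle point to this reaction with a trained classifier and reports no path followed from it at a DFT level; bond orders and charges are ours, at B3LYP-D3(BJ)/def2-SVP on the data set's geometries. For the forward direction the calculation gives a barrier of 93.2 kcal/mol in electronic energy at B3LYP-D3/TZVP in the gas phase (above the reactant as the data set optimised it on its own). Between the two sides it gives a reaction energy of 46.3 kcal/mol in electronic energy at B3LYP-D3/TZVP in the gas phase (between the molecules of the two sides, each as the data set optimised it on its own). For the way back it gives a reverse barrier of 46.9 kcal/mol in electronic energy at B3LYP-D3/TZVP in the gas phase (above the product as the data set optimised it on its own).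

That leaves the verdicts, item by item. On the height: the blind forecast of 78.0 kcal/mol for the barrier in electronic energy at B3LYP-D3/TZVP in the gas phase (above the reactant as the data set optimised it on its own) came out 15.2 kcal/mol too low. On the bond at the amino-bearing carbon: the blind forecast of 2.00 Å for C7-N3 at the transition state came out 0.04 Å too short, which counts as a hit. On the bond at the carbonyl carbon: the forecast of 1.85 Å for C5-N4 came out 0.15 Å too long, which counts as a hit. On the look of the saddle point: the blind forecast that the transition state would be late does not hold: the saddle point is central.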